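Bonds for this step, `C[C:8](O)([OH:3])[CH:4](N)O>>N[CH2:4]O.C[C:8](O)=[O:3]`: C4-H3 to make, H3-O3 and C4-C8 to break. By its class are meant the steps of two public data sets, computed anew, that share its pattern of bonds formed, broken and changed in order between the same elements. There is one reactant, an open chain of three carbons with no ring anywhere in it. A methyl group stands at one end of the chain, bonded to C8. C8 is the middle carbon and has four single bonds: to that methyl group, to a hydroxyl group that carries no label, to O3, and to C4. O3 is the oxygen of a second hydroxyl group on C8, and the hydrogen of that group is H3. C4 is the other end of the chain: it bears an amino group, a hydroxyl group, one hydrogen and the bond to C8. The amino group and the hydroxyl group on C4 keep their bonds, and the methyl group and the unlabelled hydroxyl group on C8 keep theirs. No atom carries a formal charge on either side of the reaction. H3 goes from O3 to C4, and the chain is cut at C4-C8 in the same step. At the saddle point the reacting atoms C4, H3, O3 and C8 form a ring of four atoms. Two molecules come out. The new bond C4-H3 belongs to aminomethanol, where C4 now bears the amino group, the hydroxyl group and two hydrogens. In acetic acid, C8-O3 is a double bond, and C8 now bears the methyl group, the hydroxyl group and the doubly bonded O3. Both barriers are electronic energies in the gas phase, counted from the minimum at the reactant end of the path, on geometries from B3LYP-D3(BJ)/def2-SVP. The barrier of this step: 77.9 kcal/mol at B3LYP/def2-SVP; 78.2 kcal/mol at B3LYP-D3(BJ)/def2-SVP; the move, +0.3 kcal/mol. Of its class 194 steps are computed alike: for them that move has a median of 0.0 kcal/mol, and eight of ten lie between -0.4 kcal/mol and +0.4 kcal/mol: this step lies inside that span. The class's median move, 0.0 kcal/mol, is small: what counts on a next step of this class computed alike is the allowance: the barrier at B3LYP/def2-SVP with the median added came within 0.4 kcal/mol of the barrier at B3LYP-D3(BJ)/def2-SVP in eight of ten or more of these steps. For this step too the sum came within the allowance: 77.9 kcal/mol, 0.3 kcal/mol from its barrier at B3LYP-D3(BJ)/def2-SVP; taken as it is, the barrier at B3LYP/def2-SVP misses that at B3LYP-D3(BJ)/def2-SVP by 0.3 kcal/mol; this step is itself among the 194 steps counted.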